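The groups at the reacting atoms stand in the drawing of the step, `CCOC(=O)C[CH2:1][N+:5]#[C-:8]>>CCOC(=O)C[CH2:1][C:8]#[N:5]`. On the left, C1 is a methylene carbon with two hydrogens, bonded to N5 and to a second methylene carbon, and that second methylene carbon is bonded to the carbonyl carbon of an ethyl ester. N5 carries a formal positive charge and is joined by a triple bond to C8, which carries a formal negative charge and bears no further substituent. On the right, the same chain ends at C1, which is bonded to C8; C8 is joined by a triple bond to N5, and N5 is the terminal atom of a cyano group, with no formal charge on either atom.

The step drawn here, read from left to right, is a rearrangement of an isocyanide to a nitrile.

Two bonds change between these structures. C1-C8 forms, a new bond from the methylene carbon to the atom that is terminal in the reactant. In the same step, C1-N5 breaks. The carbon-nitrogen triple bond is drawn on both sides, and its two atoms stay bonded to each other; what changes is which of them carries the chain. Seen from C1, the neighbours on the left are two hydrogens, the second methylene carbon and N5; on the right, C8 stands in the place of N5. Seen from the other two atoms, N5 has two neighbours on the left and one on the right, while C8 has one neighbour on the left and two on the right. The formal charges on N5 and C8 are absent from the product, and both molecules are neutral overall. The ester group stands on the chain on both sides, with its carbonyl carbon two bonds away from C1, and neither molecule holds a ring. The two structures contain the same atoms in the same numbers, and every atom outside C1, N5 and C8 keeps its connections.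

At B3LYP-D3(BJ)/def2-SVP in the gas phase: electronic energies, counted from the minimum at the reactant end of the path; a bond's progress is the share made of its change in Wiberg bond order between the path's two ends. The step has a barrier of 43.7 kcal/mol and a reaction energy of -20.4 kcal/mol. At the saddle point C1-C8 measures 1.79 Å (bond order 0.55) and C1-N5 measures 1.85 Å (bond order 0.45). At the saddle point the two forming and breaking bonds have come 53% of their way on the mean; its class, 195 steps computed alike, has a median of 61%, with eight of ten from 53% to 62%: this step lies at the lower edge of that span, within a point of its end. Three classes, computed alike and ordered by their median reaction energies, each with that median and, behind it, the median of how far the bonds have come at its saddle points: a 1,3-dipolar cycloaddition of an azomethine imine to an alkyne, 57 steps: -58.7 kcal/mol, 24%; this step's class, 195 steps: -19.3 kcal/mol, 61%; a [1,7]-sigmatropic hydrogen shift, 67 steps: -3.7 kcal/mol, 49%. A next step of this step's class has 8 points to allow for around the class's median: eight of ten or more of its steps keep within that.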